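The first reactant, `[H]/[C-:8]=[N+:3](\O)C(=C)N`, carries its reacting carbon C8 next to the nitrogen N3. C8 is drawn with a negative formal charge, a single hydrogen and a double bond to N3. N3 is drawn with a positive formal charge and bears two further groups: a hydroxyl group and a vinyl carbon that itself holds an amino group and a terminal methylene end. The second reactant is ethene, `C=[CH2:6]`, in which C6 is one of the two alkene carbons and H6 is one of the hydrogens on it. The other alkene carbon takes no part in the list of changing bonds and keeps its double bond to C6 in the product.

The product, `C=C(N)[N:3](O)[CH2:8][CH:6]=C`, shows what has to happen. C8 has become a saturated carbon that holds two hydrogens, the vinyl group of the former ethene and N3. Three bonds are therefore rewritten as drawn. C8-H6 forms. C8-C6 forms. C6-H6 breaks. The drawing also shows that C8-N3 drops to a single bond and that both formal charges are gone. The three atoms C8, C6 and H6 make up a ring of three atoms in the transition state, and C8 enters the bond between the other two.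

Several questions are open. Where do the three atoms stand at the reactant end of the path, and what does the energy amount to there? Where on the path does the transition state lie, and how high is it? Does the hydrogen leave C6 to the same degree as it arrives at C8? Does the path pass through one stage or through several?

Two conventions come before the numbers: bond orders are Wiberg bond orders in the IAO basis and charges are IAO charges, and what follows is electronic energy at B3LYP-D3(BJ)/def2-SVP in the gas phase wherever nothing else is named, with each barrier counted from the complex of the two partners.

The place to look at the reactant end is the triangle of C8, C6 and H6. The calculation gives that at 3% of the stretch of the path in which the bonds change the electronic energy at B3LYP-D3(BJ)/def2-SVP in the gas phase is 4.9 kcal/mol above the complex of the two partners, with C8-H6 at 1.97 Å (bond order 0.06), C8-C6 at 2.63 Å (0.06), C6-H6 at 1.10 Å (0.89).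

Next to be located is the top of the path. According to the calculation, the transition state comes at 64% of the stretch of the path in which the bonds change, and judged by how far the bond changes have come, the transition state is central. For the height of that point the calculation gives a barrier of 26.2 kcal/mol in electronic energy above the complex of the two partners at B3LYP-D3(BJ)/def2-SVP in the gas phase. On the same geometries the calculation also gives a barrier of 30.6 kcal/mol in electronic energy above the complex of the two partners at ωB97M-V/def2-TZVP//B3LYP-D3(BJ)/def2-SVP in the gas phase.

The hydrogen H6 is held by two carbons at the top, and the question is how its two bonds compare there. The calculation finds that C6-H6 and C8-H6 are about equally far along at the transition state. Each of the three bonds also has its own midpoint of change on the path: C6-H6 is half changed at 59% of the stretch of the path in which the bonds change, C8-H6 is half changed at 60% of that stretch, and C8-C6 is half changed at 64% of that stretch. As for the number of stages, the path has a single stage.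

What remains is the product end, where the same triangle is to be inspected once more, now with H6 on its new carbon. There the calculation gives that at 100% of the stretch of the path in which the bonds change the electronic energy at B3LYP-D3(BJ)/def2-SVP in the gas phase is -14.0 kcal/mol above the complex of the two partners, with C8-H6 at 1.09 Å (bond order 0.94), C8-C6 at 1.91 Å (0.86), C6-H6 at 2.12 Å (0.01).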